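In `C[C:8](=[CH2:3])[CH-:4][N+:7]#[C:1]c1ccc(Br)cc1>>C[C:8]1=[CH:4][N:7]=[C:1](c2ccc(Br)cc2)[CH2:3]1` the bond you have to make is C1-C3, and every other pair of bonded atoms stays bonded, so the list of bonds to break is empty. As drawn, from left to right, this step is a 1,5-electrocyclisation of a C-vinyl nitrile ylide.

Let me walk you through the left-hand side. C1 carries the bromophenyl ring and is triply bonded to N7, which bears the formal plus charge. N7 is also joined to C4, a carbon with one hydrogen and the formal minus charge. C4 is joined to C8, which carries a methyl group and a double bond to C3, the methylene end. You can therefore read the atoms as an open chain, C1, N7, C4, C8, C3, with C1 and C3 at its two ends.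

Now the right-hand side. Join those two ends and the chain closes. The product holds a five-membered ring, and its formal charges are gone. In the ring, C8-C3 drops to a single bond and C4-C8 rises to a double bond. C1-N7 stands as a triple bond on the left and as a double bond on the right. C1 keeps its bromophenyl ring, C8 keeps its methyl group, and C3 is a methylene carbon on both sides.

Two conventions now, for everything that comes. Unless something else is named, an energy here is an electronic energy at B3LYP-D3(BJ)/def2-SVP in the gas phase, and a barrier is counted from the minimum at the reactant end of the path. The bond orders are of Wiberg's kind, in the IAO basis. The path runs in one stage.

Now follow the path, and put your finger on C1-C3. At 25% of the stretch of the path in which the bonds change the electronic energy at B3LYP-D3(BJ)/def2-SVP in the gas phase is 10.9 kcal/mol above the minimum at the reactant end of the path, with C1-C3 at 2.53 Å (bond order 0.25).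

How high is the barrier of this step? The calculation gives an 11.2 kcal/mol barrier in electronic energy above the minimum at the reactant end of the path at B3LYP-D3(BJ)/def2-SVP in the gas phase. It also arrives at a 9.5 kcal/mol barrier in electronic energy above the minimum at the reactant end of the path at ωB97M-V/def2-TZVP//B3LYP-D3(BJ)/def2-SVP in the gas phase.

Where on the path does the transition state lie? The transition state comes at 31% of the stretch of the path in which the bonds change. And how does that transition state grade by its bond change, early or late? Judged by how far the bond change has come at the transition state, 25% (under 40% early, over 60% late), the transition state is early; the per cent of the stretch says where it lies on the way, which is another measure.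

Back to the new bond. Where does C1-C3 reach half of its change? C1-C3 reaches half of its change at 50% of the stretch of the path in which the bonds change.

Go on along the stretch and read C1-C3 once more. At 95% of the stretch of the path in which the bonds change the electronic energy at B3LYP-D3(BJ)/def2-SVP in the gas phase is 25.5 kcal/mol below the minimum at the reactant end of the path, with C1-C3 at 1.69 Å (bond order 0.94). At 95% of that stretch the path is not yet at its end: the energy there lies 18.8 kcal/mol above the minimum at the product end of the path. The step as a whole has a reaction energy of -44.3 kcal/mol in electronic energy between the minima at the two ends of the path at B3LYP-D3(BJ)/def2-SVP in the gas phase. B3LYP-D3(BJ)/def2-SVP puts this step's reaction energy too high: on the same geometries ωB97M-V/def2-TZVP gives -51.5 kcal/mol.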